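`CO[C:6]1=[C:8](OC)[CH2:2][S:9](=O)(=O)[CH2:4]1>>CO[C:6]([C:8](OC)=[CH2:2])=[CH2:4].O=[S:9]=O`

`COC(=O)[C:6]1=[C:8](OC)[CH2:2][S:9](=O)(=O)[CH2:4]1>>COC(=O)[C:6]([C:8](OC)=[CH2:2])=[CH2:4].O=[S:9]=O`

One class holds both reactions shown: taken from left to right as drawn, either one is a cheletropic loss of sulfur dioxide from a 3-sulfolene to a diene.

The methoxy member and the methoxycarbonyl member share one five-membered ring on the left-hand side: S9 is bonded to the methylene carbons C2 and C4, C2 is bonded to C8, C4 is bonded to C6, and a double bond joins C8 and C6. S9 carries two oxygens, and C8 carries a methoxy group. The right-hand side of each reaction holds two molecules: sulfur dioxide, made up of S9 and its two oxygens, and an open-chain diene with the carbon chain C2, C8, C6, C4. Between the two sides, C2-S9 and C4-S9 are lost, and the ring with them. C2-C8 and C6-C4 are drawn single on the left-hand side and double on the right-hand side, while C8-C6 is drawn double on the left-hand side and single on the right-hand side. The one group that is changed stands on C6: a methoxy group in the methoxy member, and a methoxycarbonyl group, attached through its carbonyl carbon, in the methoxycarbonyl member. On both sides it sits directly on C6, an atom of C8-C6 and C6-C4, and next to C4 and C8.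

One definition serves both members: right-hand side less left-hand side, taken between the separate, relaxed molecules of the two sides; the reaction energies compared are electronic ones, for the gas phase; the four numbers rest on the structures optimised at B3LYP-D3(BJ)/def2-SVP; lower means more negative or less positive, and a lower member is named only where the two differ by more than 1.0 kcal/mol.

For the reaction energy at M06-2X/def2-TZVP the calculation returns 7.8 kcal/mol for the methoxy member and 15.2 kcal/mol for the methoxycarbonyl member, so that the methoxy member lies 7.4 kcal/mol lower.

The methoxy member's reaction energy at ωB97M-V/def2-TZVP amounts to 8.8 kcal/mol, the methoxycarbonyl member's to 16.4 kcal/mol, so that the methoxy member lies 7.6 kcal/mol lower.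

The methoxycarbonyl member's reaction energy less the methoxy member's equals the energy of an exchange on paper, in which the methoxycarbonyl member's reaction runs forwards and the methoxy member's backwards.

Between M06-2X/def2-TZVP and ωB97M-V/def2-TZVP the shifts in reaction energy are +1.0 kcal/mol for the methoxy member, +1.2 kcal/mol for the methoxycarbonyl member: the difference goes from +7.4 kcal/mol to +7.6 kcal/mol, a change of 0.2 kcal/mol.

For this class the count runs over 438 pairs, which draw on 294 reactions: signs aside, the median is 0.9 kcal/mol for a reaction energy's shift and 0.2 kcal/mol for a difference's change, and 0.5 kcal/mol bounds the change in eight pairs out of ten; for the 333 pairs that can be ranked at M06-2X/def2-TZVP, the ranking at ωB97M-V/def2-TZVP is the same in 314, reversed in none and too close to call in 19; the pairs counted for the class include this pair.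

If a pair is a new one of this class, the difference at M06-2X/def2-TZVP is kept as the estimate at ωB97M-V/def2-TZVP, with 0.5 kcal/mol either way covering eight cases out of ten; of the 333 ranked pairs the ranking survives in 314; single reaction energies are shifted at least twice as much, 0.9 kcal/mol against 0.2 kcal/mol in the median; whether either level is right in itself, these counts do not say.

The rule, applied to this pair, misses by 0.2 kcal/mol, within the 0.5 kcal/mol allowed; and the methoxy member keeps the lower reaction energy from M06-2X/def2-TZVP to ωB97M-V/def2-TZVP.

How often such an estimate holds was counted on some computed cases of the class; for further cases it may hold less often.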